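I read the bonds off the drawing: `N1([C@@H](CCC1=O)[C@]([O-:9])(OCC(F)(F)F)[NH2+:2]CCC)Cc1ccc(cc1)Cl.c1[c:6](=[O:4])[nH:5]ccc1>>CCC[NH:2][C@]([OH:9])([C@H]1N(C(CC1)=O)Cc1ccc(cc1)Cl)OCC(F)(F)F.c1cc[c:6]([n:5]c1)[OH:4]`. O9-H5 and H2-O4 form; N2-H2 and N5-H5 break. What happens here is a proton relay via 2-pyridone which converts a zwitterionic tetrahedral adduct into the neutral form.

Now the neighbours of the reacting atoms. In the substrate, N2 carries a propyl chain, H2 and a positive formal charge. O9 carries a negative formal charge. N2 and O9 are both bonded to one carbon. That carbon also bears the trifluoroethoxy group and a carbon of a five-membered ring. The ring holds an amide group, and its nitrogen bears a chlorobenzyl group. In the pyridone, the six-membered ring holds N5 with H5, and C6 next to it with O4. So both reacting sites of the pyridone lie on neighbouring ring atoms. In the products, the former H2 sits on O4 and the former H5 sits on O9. That settles the bookkeeping, and I move on.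

I take the reactant side first, with N2-H2 measuring 1.05 Å at the start of the path and N5-H5 at 1.05 Å at the reactant end of the path.

Of the two breaking bonds, which is the longer at the transition state? N5-H5 in the transition structure, 1.34 Å, is longer than N2-H2, 1.13 Å.

And of the two new bonds? O9-H5 at the saddle point, 1.16 Å, is shorter than H2-O4, 1.43 Å.

I set the products beside these, with O9-H5 measuring 0.99 Å at the path's product end and H2-O4 at 1.00 Å at the product end of the path.

Lengths are one measure, and I want a second one. For that question, bond orders are Wiberg values, taken from GFN2-xTB. For the two new bonds I note a bond order of 0.49 for O9-H5 at the saddle point and a bond order of 0.24 for H2-O4. For the two breaking bonds I note a bond order of 0.64 for N2-H2 and a bond order of 0.38 for N5-H5.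

That leaves the bond from C6 to O4, drawn as a carbonyl in the pyridone. I find a bond order of 1.36 for O4-C6.

Now I need energies, and the zero is the path's first minimum, with gas-phase free energy (298 K, 1 atm, low modes after Grimme), where nothing else is named; at the start of the path the molecules lie together as a single complex. The source of energies and coordinates is OrbMol v2, which is a neural network potential.

How high is the saddle point? The computation gives a barrier that comes to 2.1 kcal/mol. The path was traced from one starting conformer.

And where do the products lie? I write down a reaction energy of -2.4 kcal/mol from start to end of the path, with the products together as one complex. The potential imitates ωB97M-V with def2-TZVPD. A fit to DFT on steps of this kind lowered the energy of the saddle point by three tenths of a kcal/mol.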